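Where on its path does the saddle point of the step `CO[C:9]1=[C:4](C2OCCO2)[CH2:7][S:3](=O)(=O)[CH2:2]1>>CO[C:9]([C:4](C1OCCO1)=[CH2:7])=[CH2:2].O=[S:3]=O` lie, and where does that place the step among others of its class?

C7-S3 and C2-S3 break, C7-C4 rises to a double bond, C9-C2 rises to a double bond, and C4-C9 drops to a single bond. Every other bond of the reactant stands unchanged in the products.

The reactant, `CO[C:9]1=[C:4](C2OCCO2)[CH2:7][S:3](=O)(=O)[CH2:2]1`, is a ring of five atoms: S3, C2, C9, C4 and C7 in ring sequence, with C7 bonded to S3. S3 carries two oxo groups and has C2 and C7 as its two carbon neighbours. C2 and C7 are methylene carbons, each bearing two hydrogen atoms, and C4 and C9 are the two carbons of the ring double bond. The products are `[CH2:2]=[C:9](OC)[C:4](=[CH2:7])C1OCCO1`, an open chain with two carbon-carbon double bonds, and `O=[S:3]=O`, sulfur dioxide, which holds S3 and its two oxygen atoms. The four former ring carbons stay joined in one chain, running C2, C9, C4, C7.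

As drawn, from left to right, this step is a cheletropic loss of sulfur dioxide from a 3-sulfolene to a diene.

The two inner carbons of that chain bear unlike groups. C9 carries a methoxy group, attached through its oxygen atom. C4 carries a dioxolane ring, attached through the carbon that stands between the two oxygen atoms of that ring. This acetal ring counts five atoms, three carbons and two oxygens. The methoxy group and the acetal ring therefore stand on neighbouring carbons, and both stay in place on the same atoms from reactant to diene. The two methylene carbons have unlike neighbours as well: C2 is bonded to the methoxy-bearing C9, and C7 is bonded to the acetal-bearing C4. So the two bonds to sulfur differ in their surroundings as drawn: C2-S3 stands one carbon away from the methoxy group, and C7-S3 stands one carbon away from the acetal ring. In the diene, C2 and C7 are the two methylene ends, and C9 and C4 carry the methoxy group and the acetal ring between them.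

How far a bond has come means the share that it has made of its change in Wiberg bond order between the path's two ends; energies are electronic, at B3LYP-D3(BJ)/def2-SVP, in the gas phase, counted from the minimum at the reactant end of the path. 15.6 kcal/mol is the barrier, -5.5 kcal/mol the reaction energy. The saddle point has C7-S3 at 2.37 Å (bond order 0.33) and C2-S3 at 2.07 Å (bond order 0.52). The 408 steps of its class, computed alike, have a median of 54% for how far the two breaking bonds have come at the saddle point, and eight of ten lie between 50% and 58%; here it is 45% on the mean: this step lies under the lower end of that span. Of these steps the half with a reaction energy of +1.1 kcal/mol or under has its saddle points at a median of 54%, the other half at 55%: in this class the two halves do not part clearly; this step is of the half with the lower reaction energies. Three classes, computed alike and ordered by their median reaction energies, each with that median and, behind it, the median of how far the bonds have come at its saddle points: a 1,3-dipolar cycloaddition of an azimine to an alkyne, 158 steps: -51.5 kcal/mol, 30%; a propargyl Claisen-type [3,3]-sigmatropic rearrangement to an allene, 120 steps: -24.9 kcal/mol, 38%; this step's class, 408 steps: +1.1 kcal/mol, 54%. On the same geometries the more reliable ωB97M-V/def2-TZVP gives this step a barrier of 29.7 kcal/mol and a reaction energy of +7.4 kcal/mol. In electronic energy the step is therefore uphill, not downhill. At ωB97M-V/def2-TZVP the median reaction energy for this step's class would be about +14 kcal/mol in place of +1.1 kcal/mol.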